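Let me begin with what stays put. Both reactions use the same aldehyde, `O=CCC(F)F`. Both close a six-membered ring. I write out the trifluoromethyl reaction: `FC(F)(F)[C:8]([CH:10]=[C:2]=[O:5])=[O:4].FC(F)C[CH:1]=[O:7]>>FC(F)C[C@H:1]1[O:4][C:8](C(F)(F)F)=[CH:10][C:2](=[O:5])[O:7]1`. I write out the phenoxy reaction: `c1ccc(O[C:8]([CH:10]=[C:2]=[O:5])=[O:4])cc1.FC(F)C[CH:1]=[O:7]>>FC(F)C[C@@H:1]1[O:4][C:8](Oc2ccccc2)=[CH:10][C:2](=[O:5])[O:7]1`. The numbering is shared, and I can follow every atom across.

In each, two bonds form: O4-C1 and C2-O7. C8-C10 rises to a double bond. O4-C8, C10-C2 and C1-O7 each drop to a single bond.

One thing differs: the group on C8. I have a trifluoromethyl group there in one member and a phenoxy group in the other. C8 takes on no new neighbour. Its neighbour O4 does, and O4 is one end of a forming bond. The varied group stands right next to that O4 end.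

What happens to the barrier when I swap the group? What happens to O4-C1 at the transition state? What happens to C2-O7, on the other side of the ring? I take them in turn.

What follows is electronic energy at ωB97M-V/def2-TZVP on geometries from B3LYP-D3(BJ)/def2-SVP in the gas phase wherever nothing else is named, with each barrier counted from the separated molecules. The barrier comes now. From the trifluoromethyl member to the phenoxy member the barrier in electronic energy above the separated molecules at ωB97M-V/def2-TZVP//B3LYP-D3(BJ)/def2-SVP in the gas phase goes up by 2.0 kcal/mol, from 0.3 kcal/mol to 2.3 kcal/mol. The geometries carry energies of their own, and I note those too. The barrier in electronic energy above the separated molecules at B3LYP-D3(BJ)/def2-SVP in the gas phase for the trifluoromethyl member, -5.6 kcal/mol, is lower than that for the phenoxy member, -3.4 kcal/mol.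

On to the two transition states. Charges are IAO charges and bond orders are Wiberg bond orders in the IAO basis, at B3LYP-D3(BJ)/def2-SVP. The varied group stands beside O4. The bond to ask about now is O4-C1. How long is it in each member? O4-C1 at the transition state of the phenoxy member, 2.12 Å, is shorter than that bond at the transition state of the trifluoromethyl member, 2.31 Å. I move across the ring to C2-O7. C2-O7 at the transition state of the phenoxy member, 1.91 Å, is shorter than that bond at the transition state of the trifluoromethyl member, 2.09 Å. Now I stay inside each member and hold its two new bonds against each other. C2-O7 at the transition state of the trifluoromethyl member, 2.09 Å, is shorter than O4-C1, 2.31 Å. O4-C1 at the transition state of the phenoxy member, 2.12 Å, is longer than C2-O7, 1.91 Å. Where do these structures stand on the path? The transition state is early in both members.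

Charges next. I look at O4, then C2, the two atoms of the partner that meet the aldehyde. The charge on O4 at the transition state of the phenoxy member, -0.48 e, is more negative than that at the transition state of the trifluoromethyl member, -0.44 e. The charge on C2 at the transition state of the trifluoromethyl member, 0.51 e, is more positive than that at the transition state of the phenoxy member, 0.48 e. The aldehyde's own two atoms are C1 and O7. The two members are about the same in the charge on C1 and the charge on O7, all at the transition state.

That leaves the end of the step, the ring as drawn. The reaction energy in electronic energy between the separate, relaxed molecules of the two sides at ωB97M-V/def2-TZVP//B3LYP-D3(BJ)/def2-SVP in the gas phase for the phenoxy member, -22.9 kcal/mol, is higher than that for the trifluoromethyl member, -32.3 kcal/mol. One question remains. Does the O4-C1 distance go along with the barrier in this pair? In this pair the lower barrier in electronic energy above the separated molecules at ωB97M-V/def2-TZVP//B3LYP-D3(BJ)/def2-SVP in the gas phase goes with the longer O4-C1 distance at the transition state.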